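Let us start with what stands on the reacting atoms, and take our time over it. On the left of the board we have `CC(=O)O/[CH:6]=[CH:1]/[CH:8]=[CH:3]/C` and `FC(F)C[CH:5]=[O:2]`. The molecule with the ester group holds a chain of four carbons that runs C6, C1, C8, C3, with double bonds at C6-C1 and C8-C3. The ester group is attached to C6 through its single-bonded oxygen, and a methyl group sits on C3, so each end of the chain carries one substituent. The aldehyde has C5 doubly bonded to O2; C5 also carries one hydrogen and a methylene group, and the next carbon along bears two fluorines.

On the right stands `CC(=O)O[C@@H:6]1[CH:1]=[CH:8][C@H:3](C)[O:2][C@@H:5]1CC(F)F`. Reading across, two bonds form, C6-C5 and C3-O2, and a ring of six atoms closes with O2 as its one oxygen. C6-C1, C8-C3 and C5-O2 each drop to a single bond, and C1-C8 rises to a double bond. The step drawn here, read from left to right, is a hetero-Diels-Alder reaction of a diene with a heterodienophile. The transition state in the calculation is endo, and its reacting atoms form a ring of six atoms.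

So what do we mean when we say "the barrier" of this step? How high does the saddle point stand above the two separated molecules? And does that height stay put when the geometries stay where they are and the level of theory changes?

We want a height now, and a height needs a convention: unless something else is named, barriers are counted from the separated molecules and given in electronic energy, in the gas phase, at ωB97M-V/def2-TZVP//B3LYP-D3(BJ)/def2-SVP. The step meets a barrier that comes to 20.8 kcal/mol above the separated molecules, in electronic energy at ωB97M-V/def2-TZVP//B3LYP-D3(BJ)/def2-SVP in the gas phase.

That is one number for this saddle point, and the same structures can carry others. Now we leave the structures alone and change the level of theory on top of them. With the saddle point and the minima on both sides kept as optimised at B3LYP-D3(BJ)/def2-SVP, the barrier in electronic energy above the separated molecules in the gas phase comes to 14.6 kcal/mol at B3LYP-D3(BJ)/def2-SVP, 24.7 kcal/mol at B3LYP/6-31G(d), 17.4 kcal/mol at M06-2X/6-31G(d), 20.6 kcal/mol at ωB97X-D/6-311+G(d,p) and 20.8 kcal/mol at ωB97M-V/def2-TZVP.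

Three of those numbers we can also take one at a time, each as a shift. Set against B3LYP-D3(BJ)/def2-SVP, B3LYP/6-31G(d)//B3LYP-D3(BJ)/def2-SVP raises the barrier, counted from the separated molecules, by 10.1 kcal/mol; both barriers are in electronic energy in the gas phase. Next, set against B3LYP-D3(BJ)/def2-SVP, M06-2X/6-31G(d)//B3LYP-D3(BJ)/def2-SVP raises the barrier, counted from the separated molecules, by 2.8 kcal/mol; both barriers are in electronic energy in the gas phase. In the same way, set against B3LYP-D3(BJ)/def2-SVP, ωB97X-D/6-311+G(d,p)//B3LYP-D3(BJ)/def2-SVP raises the barrier, counted from the separated molecules, by 6.0 kcal/mol; both barriers are in electronic energy in the gas phase.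

Where does the step lead, once the ring has closed? The geometry's own level gives a reaction energy that comes to -16.3 kcal/mol between the minima at the two ends of the path, in electronic energy at B3LYP-D3(BJ)/def2-SVP in the gas phase. The step ends with a reaction energy that comes to -20.9 kcal/mol between the minima at the two ends of the path, in electronic energy at ωB97M-V/def2-TZVP//B3LYP-D3(BJ)/def2-SVP in the gas phase.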